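`C[C:3]#[N+:4][O-:8].CC(=O)[C:7]1=[CH:1]C(=O)C=CC1=O>>CC(=O)[C@:7]12C(=O)C=CC(=O)[C@H:1]1[O:8][N:4]=[C:3]2C`

`C[C:3]#[N+:4][O-:8].O=C1C=CC(=O)[CH:1]=[C:7]1Cl>>C[C:3]1=[N:4][O:8][C@H:1]2C(=O)C=CC(=O)[C@@:7]12Cl`

Each of the two reactions drawn here, read from left to right, is a 1,3-dipolar cycloaddition of a nitrile oxide to an alkene.

Same in both: the nitrile oxide, with a methyl group on C3 and the chain C3, N4, O8. C3-N4 is drawn as a triple bond, N4 carries the positive formal charge and O8 the negative one. The alkene partner in both is a benzoquinone, a six-membered ring with two ketone carbonyls and two ring carbon-carbon double bonds. The one that reacts is C7-C1, and C1 carries a hydrogen.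

Two bonds form in both reactions: C3-C7 forms and O8-C1 forms. No bond breaks as drawn. C7-C1 drops to a single bond, and C3-N4 is drawn as a double bond in the product, where the formal charges are gone.

The one group that changes is the group on C7. The acetyl member has an acetyl group there, attached through its carbonyl carbon; the chloro member has a chlorine atom. In both, the group sits directly on a reacting atom, the carbon that bonds to C3, and C1 is its neighbour's neighbour.

Each product is bicyclic: C3, N4, O8, C1 and C7 make a ring of five atoms, fused to the six-membered ring along C7-C1. The six-membered ring keeps both ketone carbonyls and its other carbon-carbon double bond. C7 ends up bonded to C3, C1, a ring carbonyl carbon and the varied group; C1 keeps its hydrogen and carries O8.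

Which barrier is the lower is said only for gaps over 1.0 kcal/mol; all barriers here are electronic energies from one level, B3LYP-D3(BJ)/def2-SVP; no structure is optimised anew in the solvent model: the geometries are the gas-phase ones; both members' barriers are counted from the separated molecules.

The barriers in the gas phase are 2.0 kcal/mol for the acetyl member and 5.8 kcal/mol for the chloro member: the acetyl member has the lower one, by 3.8 kcal/mol.

In a conductor-like polarizable continuum model of toluene, the acetyl member has a barrier of 2.8 kcal/mol and the chloro member one of 7.1 kcal/mol: the two lie 4.3 kcal/mol apart, and the acetyl member has the lower barrier.

From the gas phase to the conductor-like model of toluene the acetyl member's barrier moves by +0.8 kcal/mol and the chloro member's by +1.3 kcal/mol; taken as the chloro member's barrier less the acetyl member's, the gap is +3.8 kcal/mol in the gas phase and +4.3 kcal/mol in the conductor-like model of toluene, a move of 0.5 kcal/mol.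

Over 781 counted pairs, made of 884 reactions of this class, 0.9 kcal/mol is the median size of a barrier's move and 0.2 kcal/mol that of a gap's; eight of ten gaps move by 0.4 kcal/mol or less; where the gap is called in the gas phase, in 445 pairs, the order holds in the conductor-like model of toluene in 420, turns in none and is too close to call in 25; this pair is one of those counted.

Turning to a further pair of the class, the gap in the gas phase stands for the gap in the conductor-like model of toluene, give or take 0.4 kcal/mol in eight cases of ten; the barriers themselves move at least twice as far: 0.9 kcal/mol in the median against 0.2 kcal/mol; how true the continuum model is lies outside these numbers.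

For this pair the gap's move is 0.5 kcal/mol: beyond the 0.4 kcal/mol of eight in ten; the acetyl member has the lower barrier in the gas phase and in the conductor-like model of toluene alike: the order holds.

How often such an estimate holds was counted on some computed cases of the class; for further cases it may hold less often.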